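`CC/[C:7]([CH:10]=[CH2:8])=[CH:9]/[CH:3]=[CH:11]\[CH3:5]>>CC[C:7](=[CH:10]/[CH3:8])/[CH:9]=[CH:3]\[CH:11]=[CH2:5]`

`Oc1ccc(/[C:7]([CH:10]=[CH2:8])=[CH:9]/[CH:3]=[CH:11]\[CH3:5])cc1>>Oc1ccc([C:7](=[CH:10]/[CH3:8])/[CH:9]=[CH:3]\[CH:11]=[CH2:5])cc1`

The pair shown is made of two reactions of a single class: each time, from left to right as drawn, a [1,7]-sigmatropic hydrogen shift.

One group separates the two structures: the ethyl member has an ethyl group on C7, and the 4-hydroxyphenyl member has a 4-hydroxyphenyl group on that same atom. On the left-hand side of each reaction stands an open chain of seven carbons, running C8, C10, C7, C9, C3, C11, C5, with three double bonds: C10-C8, C9-C7 and C11-C3. C8 is a methylene end, and C5 is a methyl end that carries H5. On the right-hand side of each reaction, the chain has a methyl end at C8 that carries H5 and a methylene end at C5. For both members, the right-hand side has the H5-C8 bond, which the left-hand side lacks, and the H5-C5 bond is gone. C5-C11, C3-C9 and C7-C10 each rise to a double bond, and C11-C3, C9-C7 and C10-C8 each drop to a single bond. The changed group sits directly on C7, an atom whose bonds change, on both sides of each reaction. Along the chain, C7 lies two bonds from C8 and four bonds from C5.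

Right-hand side less left-hand side, taken between the reactant and the product, each at its lowest located minimum: that is either member's reaction energy; the four numbers rest on the structures optimised at B3LYP-D3(BJ)/def2-SVP, on which the harmonic frequencies are computed at the same level; two reaction energies within 1.0 kcal/mol of each other are too close to call; otherwise the more negative one is named as the lower; the level B3LYP-D3(BJ)/def2-SVP and the gas phase are common to the four reaction energies; free energy is meant at 298.15 K, with each molecule as an ideal gas at 1 atm. The ethyl member has a reaction energy of 2.6 kcal/mol in electronic energy, the 4-hydroxyphenyl member one of 1.6 kcal/mol: too close to call, the difference being 1.0 kcal/mol. The reaction energies in free energy are 2.7 kcal/mol (the ethyl member) and 1.5 kcal/mol (the 4-hydroxyphenyl member), so that the 4-hydroxyphenyl member lies 1.2 kcal/mol lower. The difference, the 4-hydroxyphenyl member's reaction energy less the ethyl member's, is itself a reaction energy: that of a formal exchange, the 4-hydroxyphenyl member's reaction run forwards and the ethyl member's run backwards. As the kind of energy changes, the ethyl member's reaction energy shifts by +0.1 kcal/mol, the 4-hydroxyphenyl member's by -0.1 kcal/mol; the difference reads -1.0 kcal/mol in electronic energy and -1.2 kcal/mol in free energy and so changes by 0.2 kcal/mol. The count for this class covers 140 pairs built from 63 reactions: this change of the kind of energy shifts a reaction energy by 0.3 kcal/mol and the difference within a pair by 0.5 kcal/mol, median sizes; in eight pairs out of ten the difference changes by at most 0.8 kcal/mol; a lower member is named in electronic energy in 90 pairs; in free energy that member stays lower in 80, gives way in none, and the call is too close in 10; this pair is one of the pairs counted for the class. In the case of one more pair from this class, take the difference as it stands in electronic energy and use that value in free energy: eight pairs out of ten stay within 0.8 kcal/mol; in 80 of the 90 ranked pairs the lower member stays the same; for a single reaction energy the median shift, 0.3 kcal/mol, is not above the 0.5 kcal/mol by which a difference changes; the counts compare one setting with the other and give no verdict on the harmonic treatment. In this pair the difference changes by 0.2 kcal/mol, within the rule's 0.8 kcal/mol; no ranking can be given in electronic energy; in free energy the 4-hydroxyphenyl member is the lower.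

How often such an estimate holds was counted on some computed cases of the class; for further cases it may hold less often.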